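The groups around the reacting atoms can be read from the drawing: `[CH2:4]=[CH:9]COc1ccnc([c:7]1)NCCSCc1nc[nH]c1C>>c1nc(NCCSCc2c([nH]cn2)C)[c:7]2c(c1)OC[CH:9][CH2:4]2`. C7 is the ring carbon drawn as the radical centre of the pyridine ring. It stands between the carbon that carries the amino nitrogen and the carbon that carries the ether oxygen. That oxygen bears a methylene group, which is bonded to C9, the inner carbon of the double bond. C4 is the terminal methylene carbon of the same double bond. The amino nitrogen carries a two-carbon chain, which continues through a sulfur atom to a methyl-substituted imidazole ring.

In kind, the step is a six-membered ring closure by an aryl radical onto an allyl group. As drawn, C4-C7 forms and C4-C9 falls to a single bond, while C9 becomes the radical centre in the product. No bond is drawn as breaking. Two questions about geometry come first. How long is the forming bond at the saddle point? And how far has the double bond stretched there?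

The calculation yields C4-C7 measuring 2.31 Å at the saddle, beside C4-C9 of length 1.34 Å in the transition state. For comparison, the double bond of the reactant shows a C4-C9 separation of 1.32 Å at the path's reactant end. The new ring has C4-C7 of length 1.51 Å at the product end and C4-C9 measuring 1.48 Å at the product end.

Now the energies: how high does the barrier lie, and where does the step finish? For these numbers, the zero is the minimum on the reactant side, with gas-phase electronic energy. Energies and coordinates were obtained with a neural network potential named OrbMol v2. The climb comes out as a barrier of 5.8 kcal/mol. For the step as a whole, the calculation yields a reaction energy of -44.6 kcal/mol, from the first minimum to the last. The barrier belongs to one initial conformer. The potential was fitted to ωB97M-V/def2-TZVPD.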